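`C/[N:6]=[N+:2](\C)[N-:5]c1ccccc1.Br[C:3]#[CH:8]`

Trust nothing yet, and start from the ring of five atoms in which the bonds change: N6, N2, N5, C3 and C8. The step as drawn is `C/[N:6]=[N+:2](\C)[N-:5]c1ccccc1.Br[C:3]#[CH:8]>>C[N:6]1[N:2](C)[N:5](c2ccccc2)[C:3](Br)=[CH:8]1`. The step drawn here, read from left to right, is a 1,3-dipolar cycloaddition of an azimine to an alkyne.

Check the left side atom by atom. N6 carries a methyl group and is drawn double to N2. N2 carries the second methyl group and the formal positive charge. N5 is joined to N2, carries the phenyl group and bears the formal negative charge. The three nitrogens thus form a chain with N2 in the middle, and the ends of that chain are N6 and N5. The other partner is a two-carbon chain: C3 carries the bromine, C8 carries the hydrogen, and C8-C3 is drawn triple.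

Now the right side. N6 is bonded to C8 and N5 to C3, so two bonds form, N6-C8 and N5-C3, and these close the ring. The phenyl group stays on N5, the bromine on C3, and each methyl group on its nitrogen. Count the neighbours of C3 there: C8, N5 and the bromine. Count those of C8: N6, C3 and the hydrogen. N6-N2 drops to a single bond. C8-C3 is drawn double on this side. The formal charges of N2 and N5 are gone from the drawing.

Energies and distances have to come from the calculation. What follows is electronic energy at B3LYP-D3(BJ)/def2-SVP in the gas phase wherever nothing else is named, with each barrier counted from the complex of the two partners. By bond order is meant the Wiberg bond order in the IAO basis, by charge the IAO charge.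

How far apart do N6 and C8 stand on the climb, and N5 and C3? At 25% of the stretch of the path in which the bonds change the electronic energy at B3LYP-D3(BJ)/def2-SVP in the gas phase is 15.6 kcal/mol above the complex of the two partners, with N6-C8 at 2.17 Å (bond order 0.24), N5-C3 at 2.47 Å (0.14).

And how high does the climb go? In the calculation the step has a barrier of 17.1 kcal/mol in electronic energy above the complex of the two partners at B3LYP-D3(BJ)/def2-SVP in the gas phase. Beside it stands a barrier of 19.8 kcal/mol in electronic energy above the complex of the two partners at ωB97M-V/def2-TZVP//B3LYP-D3(BJ)/def2-SVP in the gas phase.

Where on the path does that top sit? The transition state lies at 37% of the stretch of the path in which the bonds change. Judged by how far the bond changes have come, the transition state is early. Along the path the bonds change in one stage.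

What do N6-C8 and N5-C3 look like on the other side of the top? At 75% of the stretch of the path in which the bonds change the electronic energy at B3LYP-D3(BJ)/def2-SVP in the gas phase is 9.0 kcal/mol below the complex of the two partners, with N6-C8 at 1.56 Å (bond order 0.95), N5-C3 at 1.91 Å (0.68). At 75% of that stretch the path is not yet at its end: the energy there lies 37.8 kcal/mol above the minimum at the product end of the path. The calculation gives a -46.8 kcal/mol reaction energy in electronic energy between the minima at the two ends of the path at B3LYP-D3(BJ)/def2-SVP in the gas phase.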